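Let us start with what stands on the board. The reactant `C/[C:8]([N:1]=[O:3])=[CH:6]\N` is a chain of four reacting atoms: O3, N1, C8, C6. O3 and N1 make up a nitroso group, which sits on C8. C8 also carries a methyl group. C6 carries one hydrogen and an amino group. The product `C[C:8]1=[N:1][O:3][CH:6]1N` holds the same four atoms in a four-membered ring, with the methyl group still on C8 and the amino group still on C6.

What has to happen is read from the two drawings. C6-O3 forms, and this closes the ring. C8-C6 drops to a single bond. C8-N1 rises to a double bond. N1-O3 drops to a single bond. One new bond, then, and three shifts of bond order around the ring of four atoms.

What would one expect from the structures alone? The forecaster reasoned that the amino group pushes electron density through the chain toward the nitroso oxygen, and it reasoned that the ring closure would then pair a nucleophilic oxygen with an electrophilic carbon. That pairing should ease the climb. Against this the forecaster held that the small ring is costly and that the conjugation between the two end groups would be given up. It thought the product would lie above the reactant, so the transition state should be late. The forecaster argued that only a single bond is made and that no intermediate would appear, so the path should run in one stage.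

Now we walk along the path. Two conventions go up on the board beforehand. On the energies, energies are given in electronic energy at B3LYP-D3(BJ)/def2-SVP in the gas phase, unless something else is named, and a barrier is counted from the minimum at the reactant end of the path. On the electronic bookkeeping, the charges are IAO charges and the bond orders are of Wiberg's kind, in the IAO basis.

We look at the distance between the oxygen end and the carbon end of the chain, at the start of the stretch. The calculation gives this situation for the open chain: 1% into the stretch of the path in which the bonds change, the electronic energy at B3LYP-D3(BJ)/def2-SVP in the gas phase stands at 12.7 kcal/mol above the minimum at the reactant end of the path; C6-O3 is 2.38 Å long (bond order 0.14).

Next we ask how high the top of the path lies. The calculation gives a barrier of 20.5 kcal/mol in electronic energy above the minimum at the reactant end of the path at B3LYP-D3(BJ)/def2-SVP in the gas phase. On the same geometries the second method gives a barrier of 19.5 kcal/mol in electronic energy above the minimum at the reactant end of the path at ωB97M-V/def2-TZVP//B3LYP-D3(BJ)/def2-SVP in the gas phase. On the height, the blind forecast of 24.0 kcal/mol for the barrier in electronic energy above the minimum at the reactant end of the path at B3LYP-D3(BJ)/def2-SVP in the gas phase came out 3.5 kcal/mol too high.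

Where on the path does this top stand? By the calculation, the transition state lies at 40% of the stretch of the path in which the bonds change. On its position, the blind forecast that the transition state would be late does not hold: judged by how far the bond changes have come, the transition state is early.

How many stages does the path have? On that, the forecast that the path would run in one stage holds: the path has a single stage.

What remains is the product end, where we look once again at the new bond of the ring. According to the calculation, 98% into the stretch of the path in which the bonds change, the electronic energy at B3LYP-D3(BJ)/def2-SVP in the gas phase stands at 7.5 kcal/mol above the minimum at the reactant end of the path; C6-O3 is 1.56 Å long (bond order 0.80).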